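In `CC(N)([CH:4]=[O:7])[CH2:8][CH:2](C)[CH3:1]` the aldehyde carbon C4, with its oxygen O7, sits on a quaternary carbon that also bears a methyl group, an amino group and the methylene C8. C8 is joined to C2, a carbon that bears two methyl groups; one of them is C1, with the hydrogen H1.

Which bonds must change to reach `CC1(N)[CH2:8][CH:4]1[OH:7]` and `[CH2:1]=[CH:2]C`? C2-C8 breaks and C1-H1 breaks. C8-C4 forms, so a three-membered carbon ring closes in the alcohol. O7-H1 forms, which gives the hydroxyl group. C4-O7 drops to a single bond, and C2-C1 rises to a double bond in the propene that departs.

What shape does the saddle point take? The reacting atoms C1, H1, O7, C4, C8 and C2 form a ring of six atoms there. This structure, and the minima on both sides of it, were optimised at B3LYP-D3(BJ)/def2-SVP in the gas phase; every other level named below is a single point on those same structures.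

How high is the barrier, and how does its value depend on the level that evaluates it? A convention is needed before any value is named: energies are given in electronic energy at B3LYP-D3(BJ)/def2-SVP in the gas phase, unless something else is named, and a barrier is counted from the minimum at the reactant end of the path.

For the climb to the saddle point, keeping the structures of the saddle point and of the minima on both sides as B3LYP-D3(BJ)/def2-SVP gave them, the barrier in electronic energy above the minimum at the reactant end of the path in the gas phase is 79.2 kcal/mol at B3LYP-D3(BJ)/def2-SVP, 78.3 kcal/mol at B3LYP/def2-SVP, 83.5 kcal/mol at M06-2X/def2-TZVP and 85.5 kcal/mol at ωB97M-V/def2-TZVP.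

What does the step cost between its two ends? The geometry's own level yields a 38.7 kcal/mol reaction energy in electronic energy between the minima at the two ends of the path at B3LYP-D3(BJ)/def2-SVP in the gas phase. Next to it stands a 35.0 kcal/mol reaction energy in electronic energy between the minima at the two ends of the path at B3LYP/def2-SVP//B3LYP-D3(BJ)/def2-SVP in the gas phase. The third level has a 34.7 kcal/mol reaction energy in electronic energy between the minima at the two ends of the path at M06-2X/def2-TZVP//B3LYP-D3(BJ)/def2-SVP in the gas phase, and the fourth has a 37.7 kcal/mol reaction energy in electronic energy between the minima at the two ends of the path at ωB97M-V/def2-TZVP//B3LYP-D3(BJ)/def2-SVP in the gas phase.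

How large is each shift of the barrier against the geometry's own level? Taking the levels in the same order, going from B3LYP-D3(BJ)/def2-SVP to B3LYP/def2-SVP//B3LYP-D3(BJ)/def2-SVP, in electronic energy in the gas phase, moves the barrier, counted from the minimum at the reactant end of the path, by 0.8 kcal/mol, which counts as about the same. For the next level, going from B3LYP-D3(BJ)/def2-SVP to M06-2X/def2-TZVP//B3LYP-D3(BJ)/def2-SVP, in electronic energy in the gas phase, raises the barrier, counted from the minimum at the reactant end of the path, by 4.3 kcal/mol. For the remaining one, going from B3LYP-D3(BJ)/def2-SVP to ωB97M-V/def2-TZVP//B3LYP-D3(BJ)/def2-SVP, in electronic energy in the gas phase, raises the barrier, counted from the minimum at the reactant end of the path, by 6.3 kcal/mol.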